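`CC(=O)[N-:1][N+:7](C)=[CH2:2].CC(=O)[C:9]#[CH:5]`

Before any number, what has to happen to the bonds? C2-C9 forms and N1-C5 forms. C2 is the methylene end of `CC(=O)[N-:1][N+:7](C)=[CH2:2]`, joined by a double bond to the positively charged N7; N1 is the negatively charged nitrogen next to N7 and bears an acetyl group. C9 and C5 are the two alkyne carbons of `CC(=O)[C:9]#[CH:5]`: C9 carries the acetyl group, C5 a hydrogen. Within the partners, C2-N7 drops to a single bond, and the C9-C5 triple bond is drawn double in the product. N1, N7, C2, C9 and C5 are then linked in a circle, so `CC(=O)C1=CN(C(C)=O)N(C)C1` holds a five-membered ring.

How high is the saddle point on the way there, and how much does the answer depend on who is asked? A barrier means nothing until its conventions are fixed: the level is B3LYP-D3(BJ)/def2-SVP in the gas phase and the energies are given in electronic energy, unless something else is named; a barrier is counted from the separated molecules. The geometries of the saddle point and of the minima on both sides were optimised at that level, and there the step has a barrier in electronic energy above the separated molecules at B3LYP-D3(BJ)/def2-SVP in the gas phase that comes to 2.0 kcal/mol. What lies on the product side? The ring closure comes with a reaction energy of -73.4 kcal/mol in electronic energy between the separate, relaxed molecules of the two sides at B3LYP-D3(BJ)/def2-SVP in the gas phase.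

Is that barrier a property of the step or of the level? The structures stay as they are and only the energy is asked for anew. The sceptic begins with the level whose name stands closest to the geometry's own, which yields a barrier in electronic energy above the separated molecules at B3LYP/6-31G(d)//B3LYP-D3(BJ)/def2-SVP in the gas phase that comes to 9.7 kcal/mol. As a shift, going from B3LYP-D3(BJ)/def2-SVP to B3LYP/6-31G(d)//B3LYP-D3(BJ)/def2-SVP, in electronic energy in the gas phase, raises the barrier, counted from the separated molecules, by 7.7 kcal/mol. For the products, this level has a reaction energy of -65.5 kcal/mol in electronic energy between the separate, relaxed molecules of the two sides at B3LYP/6-31G(d)//B3LYP-D3(BJ)/def2-SVP in the gas phase.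

What does a level of another family say? One such single point returns a barrier in electronic energy above the separated molecules at M06-2X/6-311+G(d,p)//B3LYP-D3(BJ)/def2-SVP in the gas phase that comes to 5.9 kcal/mol; going from B3LYP-D3(BJ)/def2-SVP to M06-2X/6-311+G(d,p)//B3LYP-D3(BJ)/def2-SVP, in electronic energy in the gas phase, raises the barrier, counted from the separated molecules, by 3.9 kcal/mol. Its companion number is a reaction energy of -70.1 kcal/mol in electronic energy between the separate, relaxed molecules of the two sides at M06-2X/6-311+G(d,p)//B3LYP-D3(BJ)/def2-SVP in the gas phase.

And with the other basis set of that family? Here the step shows a barrier in electronic energy above the separated molecules at M06-2X/def2-TZVP//B3LYP-D3(BJ)/def2-SVP in the gas phase that comes to 7.3 kcal/mol, alongside a reaction energy of -68.8 kcal/mol in electronic energy between the separate, relaxed molecules of the two sides at M06-2X/def2-TZVP//B3LYP-D3(BJ)/def2-SVP in the gas phase. Against the geometry's own level, going from B3LYP-D3(BJ)/def2-SVP to M06-2X/def2-TZVP//B3LYP-D3(BJ)/def2-SVP, in electronic energy in the gas phase, raises the barrier, counted from the separated molecules, by 5.3 kcal/mol.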